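How high is the barrier of this step, and what can I read off the structures on the way to it?

Begin with the groups that sit around the reacting atoms in the step as drawn: `COC(=O)[CH2:4][CH2:3][O:8][CH:1]=[O:2]>>COC(=O)[CH:4]=[CH2:3].[O:8]=[CH:1][OH:2]`. As drawn, from left to right, this step is an ester pyrolysis (syn elimination of an acid from a carboxylic or carbonic ester).

The reactant is a chain of two carbons with an ester at each end. C4 carries the methyl ester group, joined through that group's carbonyl carbon, and it bears two hydrogens, one of them H4. C3 is the neighbouring methylene carbon, and it carries O8, the oxygen that links the chain to the formyl group. O8 is bonded to C1, the formyl carbon, which bears one hydrogen and the carbonyl oxygen O2. So H4 stands on the carbon next to the one that holds O8.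

Now count the changes. One bond forms, H4-O2, and two break, H4-C4 and C3-O8. At the saddle point the reacting atoms H4, C4, C3, O8, C1 and O2 form a ring of six atoms, with the methyl ester's carbonyl group s-cis to the forming C4-C3 double bond. On the carbon side, C4-C3 rises to a double bond: this is the new alkene of methyl acrylate, `[CH2:3]=[CH:4]C(=O)OC`, with the methyl ester group on C4 and C3 now a methylene end. On the formyl side, O8-C1 rises to a double bond and C1-O2 drops to a single bond, and O2 now bears the former H4: this is formic acid, `O=CO`.

Both barriers count from the reactant at its lowest located minimum, at B3LYP-D3(BJ)/def2-SVP in the gas phase, with geometries and harmonic frequencies of that level; in this class one molecule passes through the saddle point. The energy that vibrations keep at absolute zero, the zero-point energy, differs between starting point and saddle point: that difference is added. In electronic energy 42.0 kcal/mol, with zero-point energy 37.5 kcal/mol: this reaction's correction comes to -4.5 kcal/mol. In the 208 reactions counted for this class the median correction is -4.7 kcal/mol, four in five from -5.1 kcal/mol to -4.2 kcal/mol. Taking 4.7 kcal/mol off the electronic barrier of each of these reactions gave the one with zero-point energy to within 0.5 kcal/mol in at least four cases in five: the margin to keep. For this reaction the median correction gives 37.3 kcal/mol, the computed barrier 37.5 kcal/mol: a gap of 0.2 kcal/mol, inside the margin.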